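Student: In `O=[CH:3][C:5](=O)[C:7]#[N:9]>>O=[CH:3][N:9]=[C:7]=[C:5]=O`, how does the formyl group get from carbon to nitrogen, and how high is the climb?

Start with what the drawing of `O=[CH:3][C:5](=O)[C:7]#[N:9]` shows. C3 is the carbon of a formyl group: it carries one hydrogen and a doubly bonded oxygen. Its neighbour C5 is a ketone carbon with an oxygen of its own, and C5 in turn holds the cyano group, C7 triply bonded to N9. In the product `O=[CH:3][N:9]=[C:7]=[C:5]=O` the formyl group sits on nitrogen. The bond C3-N9 forms and the bond C3-C5 breaks. What remains of the chain is drawn with cumulated double bonds from N9 through C7 and C5 to oxygen. The reacting atoms C3, C5, C7 and N9 make a ring of four atoms at the transition state, and nothing from outside takes part.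

What would one expect from the structures alone? A forecaster who saw no number reasoned that a shift through four centres should be costly. It reasoned that C3 would have to hold partial bonds to both C5 and N9 across the cyano carbon. The forecaster thought the cyano nitrogen a poor nucleophile toward a carbonyl carbon, and it thought that the carbonyl at C5 would give limited help in taking up the electron pair left behind. The forecaster judged the product to be without special stabilisation, so it expected an uphill step and a late transition state. On the sequence, the forecaster argued that N9 could bond to C3 only once the link to C5 had loosened, so the breaking should come before the forming. It expected the forming to follow in the same continuous motion, so that the path would run in one stage.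

Now walk along the path. Two conventions are needed: unless something else is named, an energy here is an electronic energy at B3LYP-D3(BJ)/def2-SVP in the gas phase, and a barrier is counted from the minimum at the reactant end of the path, and the bond orders are of Wiberg's kind, in the IAO basis. Look at where the formyl carbon stands relative to its old and new partners near the start: at 2% of the stretch of the path in which the bonds change the electronic energy at B3LYP-D3(BJ)/def2-SVP in the gas phase is 17.1 kcal/mol above the minimum at the reactant end of the path, with C3-N9 at 2.76 Å (bond order 0.04), C3-C5 at 1.58 Å (0.84).

Next, keep your eye on the same two distances at the top of the path. The calculation gives that at 62% of that stretch the energy is 63.9 kcal/mol, with C3-N9 at 1.87 Å (bond order 0.41), C3-C5 at 2.07 Å (0.34). The climb comes out as a barrier of 63.9 kcal/mol in electronic energy above the minimum at the reactant end of the path at B3LYP-D3(BJ)/def2-SVP in the gas phase. A second treatment on the same geometries gives a barrier of 64.3 kcal/mol in electronic energy above the minimum at the reactant end of the path at ωB97M-V/def2-TZVP//B3LYP-D3(BJ)/def2-SVP in the gas phase.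

Now the forecaster's guesses can be taken one at a time. On the height, the blind forecast of 55.0 kcal/mol for the barrier in electronic energy above the minimum at the reactant end of the path at B3LYP-D3(BJ)/def2-SVP in the gas phase came out 8.9 kcal/mol too low. On where the top lies, the blind forecast that the transition state would be late does not hold: judged by how far the bond changes have come, the transition state is central. On the sequence of the two bonds, the forecast that C3-C5 would change before C3-N9 along the path has the numbers leaning in its favour: the bond orders put the breaking of C3-C5 ahead, though not by enough on every measure for a firm call. On the shape of the path, the forecast that the path would run in one stage holds: the path has a single stage.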